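Look at the two molecules before you look at anything else. In the diene `COC/[CH:6]=[CH:4]/[CH:7]=[CH2:5]`, C5 is a bare methylene end, C6 at the far end carries a methoxymethyl group, and C4 and C7 stand between them. In the aldehyde `c1coc([CH:9]=[O:2])n1`, the carbonyl carbon C9 carries a five-membered ring with one nitrogen and one oxygen, and O2 is its partner. What can these two make? Each end of the diene takes one end of the carbonyl group, and a six-membered ring closes.

How many ways are there to pair the ends? Two. In the meta pairing, drawn in `COC/[CH:6]=[CH:4]/[CH:7]=[CH2:5].c1coc([CH:9]=[O:2])n1>>COC[C@@H:6]1[CH:4]=[CH:7][CH2:5][C@@H:9](c2ncco2)[O:2]1`, C5-C9 forms and C6-O2 forms. In the ortho pairing, drawn in `COC/[CH:6]=[CH:4]/[CH:7]=[CH2:5].c1coc([CH:9]=[O:2])n1>>COC[C@@H:6]1[CH:4]=[CH:7][CH2:5][O:2][C@@H:9]1c1ncco1`, C6-C9 forms and C5-O2 forms. Either way, C9-O2, C4-C6 and C5-C7 drop to single bonds, and C4-C7 rises to a double bond. Each pairing also comes in an exo and an endo form, and the drawings of these two differ at C6. You have four paths, then, and four products: `COC[C@@H:6]1[CH:4]=[CH:7][CH2:5][C@@H:9](c2ncco2)[O:2]1` on the exo meta path, `COC[C@H:6]1[CH:4]=[CH:7][CH2:5][C@@H:9](c2ncco2)[O:2]1` on the endo meta path, `COC[C@@H:6]1[CH:4]=[CH:7][CH2:5][O:2][C@@H:9]1c1ncco1` on the endo ortho path and `COC[C@H:6]1[CH:4]=[CH:7][CH2:5][O:2][C@@H:9]1c1ncco1` on the exo ortho path. In the meta products, O2 stands between C6 and C9. In the ortho products, C6 and C9 are bonded to each other, and O2 stands between C9 and C5.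

Three questions are open. How far has each new bond come at each transition state? How high is each barrier? And does the reaction energy go along with the barrier?

The reacting atoms form a ring of six atoms at each transition state. To follow the new bonds you need one convention: by bond order is meant the Wiberg bond order in the IAO basis, at B3LYP-D3(BJ)/def2-SVP. Take the exo meta path. C5-C9 has made 42% of its change in bond order at the transition state of the exo meta path, and C6-O2 has made 39% of its change in bond order. Do you see a gap between the two? C5-C9 and C6-O2 are about equally far along at the transition state of the exo meta path.

Now the endo meta path. C5-C9 has made 47% of its change in bond order at the transition state of the endo meta path, and C6-O2 has made 37% of its change in bond order. Then on average the two forming bonds stand at 42% of their change in bond order.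

What about the ortho pairing? C6-C9 has made 42% of its change in bond order at the transition state of the endo ortho path, and C5-O2 has made 44% of its change in bond order. In the calculation, at the transition state of the endo ortho path, C5-O2 and C6-C9 are about equally far along. The exo form comes next. C6-C9 has made 42% of its change in bond order at the transition state of the exo ortho path, and C5-O2 has made 43% of its change in bond order. Here too, at the transition state of the exo ortho path, C5-O2 and C6-C9 are about equally far along.

Now set all four side by side. In rising order of the synchronicity at the transition state: the endo meta path, 0.88; the exo meta path, 0.97, and the endo ortho path, 0.98, and the exo ortho path, 0.99, about the same. And where on each path does the saddle point stand? The transition state is central in all four paths.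

So how high are the barriers? For the energies, here the level is ωB97M-V/def2-TZVP//B3LYP-D3(BJ)/def2-SVP in the gas phase, energies are told in electronic energy and a barrier is measured from the separated molecules, save where something else is named. In rising order of the barrier in electronic energy above the separated molecules at ωB97M-V/def2-TZVP//B3LYP-D3(BJ)/def2-SVP in the gas phase: the endo meta path, 17.6 kcal/mol; the endo ortho path, 20.6 kcal/mol, and the exo meta path, 20.9 kcal/mol, about the same; the exo ortho path, 22.8 kcal/mol. The series spans a range of 5.2 kcal/mol between the lowest and the highest value of the barrier in electronic energy above the separated molecules at ωB97M-V/def2-TZVP//B3LYP-D3(BJ)/def2-SVP in the gas phase in the series.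

Compare the two endo paths, which differ in the pairing of the ends. The barrier in electronic energy above the separated molecules at ωB97M-V/def2-TZVP//B3LYP-D3(BJ)/def2-SVP in the gas phase of the endo ortho path lies 3.0 kcal/mol above that of the endo meta path, and the endo meta path is favoured over the endo ortho path, of the paths computed. Then hold the pairing and change the form. Among the meta paths, the barrier in electronic energy above the separated molecules at ωB97M-V/def2-TZVP//B3LYP-D3(BJ)/def2-SVP in the gas phase of the endo meta path lies 3.3 kcal/mol below that of the exo meta path.

Now the reaction energies. In rising order of the reaction energy in electronic energy between the separate, relaxed molecules of the two sides at ωB97M-V/def2-TZVP//B3LYP-D3(BJ)/def2-SVP in the gas phase: the exo meta path, -29.8 kcal/mol, and the endo meta path, -29.3 kcal/mol, about the same; the exo ortho path, -28.1 kcal/mol, and the endo ortho path, -27.4 kcal/mol, about the same. Does the reaction energy go along with the barrier here?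

Among the four paths, in every pair that differs in both, the lower barrier in electronic energy above the separated molecules at ωB97M-V/def2-TZVP//B3LYP-D3(BJ)/def2-SVP in the gas phase goes with the lower reaction energy between the separate, relaxed molecules of the two sides; in two further pairs the barrier differs though the reaction energy does not.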